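`C[C@H:3]([O:4][CH:6]=[CH2:5])[C:2]#[C:7]Oc1ccccc1`

C3 carries a methyl group and a hydrogen, and it is bonded to O4 and to the alkyne carbon C2. C7, the other alkyne carbon, carries a phenoxy group. O4 links C3 to the vinyl carbon C6, and C5 is the methylene end of that vinyl group. The step as drawn is `C[C@H:3]([O:4][CH:6]=[CH2:5])[C:2]#[C:7]Oc1ccccc1>>C[CH:3]=[C:2]=[C:7](Oc1ccccc1)[CH2:5][CH:6]=[O:4]`. In it, C5-C7 forms and O4-C3 breaks. C6-O4 rises to a double bond, C5-C6 drops to a single bond, C2-C7 drops from a triple to a double bond, and C3-C2 rises to a double bond, so C3, C2 and C7 make up an allene. An aldehyde group stands at C6 on the right-hand side.

The step drawn here, read from left to right, is a propargyl Claisen-type [3,3]-sigmatropic rearrangement to an allene.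

In the computed transition state, the group on the carbon losing its bond to oxygen is pseudo-equatorial: seen along the breaking bond, it lies farther than that carbon's hydrogen from the carbon beyond the oxygen; the pseudo-axial arrangement was not computed, so this barrier is that of the pseudo-equatorial arrangement alone and is not shown to be the reaction's lowest.

The forecaster reasoned that the six atoms C5, C6, O4, C3, C2 and C7 would react as one cyclic array. It expected no intermediate and a single transition state. The forecaster argued that the methyl group on C3 would encourage cleavage of O4-C3. It thought that the linear alkyne would resist bending toward C5. The forecaster concluded that O4-C3 should change before C5-C7. The forecaster judged that the transition state would sit near the middle of the path. The forecaster reasoned that the methyl group on C3 and the phenoxy group on C7 would each trim the barrier of the parent rearrangement.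

Two conventions apply to the numbers from here on. What follows is electronic energy at B3LYP-D3(BJ)/def2-SVP in the gas phase wherever nothing else is named, with each barrier counted from the minimum at the reactant end of the path. Further, by bond order is meant the Wiberg bond order in the IAO basis, by charge the IAO charge.

Does the path run in one stage, or does an intermediate lie on it? The blind forecast that the path would run in one stage holds: the path runs in one stage.

The bonds to watch on the way to the saddle are C5-C7 and O4-C3. 26% into the stretch of the path in which the bonds change, the electronic energy at B3LYP-D3(BJ)/def2-SVP in the gas phase stands at 19.8 kcal/mol above the minimum at the reactant end of the path; C5-C7 is 2.31 Å long (bond order 0.18), O4-C3 is 1.64 Å long (0.70).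

Where does the transition state lie? The transition state lies at 38% of the stretch of the path in which the bonds change. The blind forecast that the transition state would be central does not hold: the two forming and breaking bonds have made 37% of their change in bond order at the transition state, on average: by that measure (under 40% early, over 60% late) it is early; where it lies on the way, in per cent of the stretch, is another measure.

How high is the barrier? The calculation gives a barrier in electronic energy above the minimum at the reactant end of the path at ωB97M-V/def2-TZVP//B3LYP-D3(BJ)/def2-SVP in the gas phase that comes to 26.4 kcal/mol. The path's own profile has a barrier in electronic energy above the minimum at the reactant end of the path at B3LYP-D3(BJ)/def2-SVP in the gas phase that comes to 22.0 kcal/mol. The blind forecast of 27.0 kcal/mol for the barrier in electronic energy above the minimum at the reactant end of the path at B3LYP-D3(BJ)/def2-SVP in the gas phase was 5.0 kcal/mol too high.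

Do O4-C3 and C5-C7 change together or one after the other? O4-C3 reaches half of its change at 43% of the stretch of the path in which the bonds change. C5-C7 reaches half of its change at 51% of that stretch. The blind forecast that O4-C3 would change before C5-C7 along the path has the numbers leaning its way: they put O4-C3 ahead, though not by enough on every measure for a firm call.

How far have C5-C7 and O4-C3 gone on the far side of the saddle? 98% into the stretch of the path in which the bonds change, the electronic energy at B3LYP-D3(BJ)/def2-SVP in the gas phase stands at 11.2 kcal/mol below the minimum at the reactant end of the path; C5-C7 is 1.55 Å long (bond order 0.93), O4-C3 is 2.34 Å long (0.04).

The point at 98% of that stretch is not the path's end: its energy stands 15.3 kcal/mol above the minimum at the product end of the path. The whole step carries a reaction energy of -26.5 kcal/mol in electronic energy between the minima at the two ends of the path at B3LYP-D3(BJ)/def2-SVP in the gas phase.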